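`O=C1C[C@@]2(C[C@@H:3]3[C:1](=O)[O:5][C@H:9]2[CH:4]=[CH:6]3)C(=O)O1`

Bonds to break: C3-C1 and C9-O5, in `O=C1C[C@@]2(C[C@@H:3]3[C:1](=O)[O:5][C@H:9]2[CH:4]=[CH:6]3)C(=O)O1>>O=[C:1]=[O:5].O=C1C[C@@]2(C[CH:3]=[CH:6][CH:4]=[CH:9]2)C(=O)O1`. The step drawn here, read from left to right, is a retro-Diels-Alder loss of carbon dioxide from the bicyclic adduct of a 2-pyrone and an alkene. The reactant is a bicycle with two bridgehead carbons, C3 and C9, each carrying one hydrogen and joined by three bridges of two atoms each. One bridge is the lactone unit: C1 is bonded to C3 and carries the carbonyl oxygen, and O5 ties C1 to C9. The second bridge is the double bond between C4 and C6, with C4 bonded to C9 and C6 bonded to C3; each of these two carbons carries one hydrogen. The third bridge is a methylene carbon on C3 and a spiro carbon on C9. That spiro carbon is also a member of a five-membered cyclic anhydride, where its other two ring bonds go to a methylene carbon and to a carbonyl carbon, and a ring oxygen links the two carbonyl carbons. On the right of the arrow, C1 and O5 make up carbon dioxide, and O5-C1 rises to a double bond. In the ring left behind, C3-C6 rises to a double bond, C4-C9 rises to a double bond, and C6-C4 drops to a single bond. This product is a six-membered ring of C3, C6, C4, C9, the spiro carbon and the methylene carbon, a cyclohexadiene spiro-joined to the anhydride. Every barrier here is an electronic energy at B3LYP-D3(BJ)/def2-SVP; each barrier stands above the reactant at its lowest located minimum; every structure stays as optimised in the gas phase; a solvent model changes the energy alone. In the gas phase this step's barrier is 32.5 kcal/mol; in a conductor-like polarizable continuum model of acetonitrile it is 31.0 kcal/mol: the change of medium shifts the barrier by -1.5 kcal/mol. In the class as counted, 400 steps, the shifts centre on a median of -1.8 kcal/mol, with eight of ten inside -2.4 kcal/mol to -0.8 kcal/mol; this step is one of the counted; it lies within that span. Where a further step of this class comes in, the barrier in the gas phase less 1.8 kcal/mol serves as the estimate of the one in the conductor-like model of acetonitrile, in most cases within 1.0 kcal/mol, the farthest that the span runs from its median; the margin is on the shift alone, not on how true the continuum model is; at 1.0 kcal/mol the margin is over half of the median's 1.8 kcal/mol: the rule says which way the barrier shifts rather than how far. On the present step 32.5 kcal/mol less 1.8 kcal/mol comes out at 30.7 kcal/mol; in the conductor-like model of acetonitrile the calculation finds 31.0 kcal/mol; the two lie 0.3 kcal/mol apart, inside the margin; with nothing taken off the gap would be 1.5 kcal/mol.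

How often such an estimate holds was counted on some computed cases of the class; for further cases it may hold less often.

This step's gas-phase barrier is better taken from ωB97M-V/def2-TZVP, which on the same geometries gives 39.5 kcal/mol.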